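`CN(C)C(=O)[C@H]1C[C@@H:4]2[CH:9]=[CH:2][C@H:3]1[N:6]=[N:1]2>>CN(C)C(=O)[C@H]1C[CH:4]=[CH:9][CH:2]=[CH:3]1.[N:1]#[N:6]`

`C1CC1[C@@H]1C[C@H:4]2[CH:9]=[CH:2][C@@H:3]1[N:6]=[N:1]2>>C1CC1[C@@H]1C[CH:4]=[CH:9][CH:2]=[CH:3]1.[N:1]#[N:6]`

One class holds both reactions shown: taken from left to right as drawn, either one is a retro-Diels-Alder loss of dinitrogen from the bridged adduct of an azine and an alkene or allene.

Note to self: one group is swapped between the two structures, a dimethylcarbamoyl group in the dimethylcarbamoyl member and a cyclopropyl group in the cyclopropyl member. Left-hand side of each reaction: one bicyclic molecule. Its six-membered carbon ring runs through C3, C2, C9, C4, a methylene carbon and the ring carbon that carries the group. The two nitrogens N6 and N1, double-bonded to each other, bridge C3 and C4. Right-hand side: two separate molecules, dinitrogen and a cyclohexadiene ring carrying the group.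

The bond changes are the same in both members. C4-N1 and N6-C3 break, and the nitrogen bridge is gone. N1-N6 rises to a triple bond. C4-C9 rises to a double bond, and so does C3-C2. C2-C9 drops to a single bond.

The group stands on an unlabelled ring carbon. On both sides that carbon is bonded directly to C3, with one methylene carbon between it and C4. The group therefore sits next to an atom whose bonds change, and on the left-hand side that atom, C3, still carries N6.

Either member's reaction energy is a difference between the separate, relaxed molecules of the two sides: right-hand side less left-hand side; lower means more negative or less positive, and a lower member is named only where the two differ by more than 1.0 kcal/mol; what is compared throughout is the electronic reaction energy in the gas phase; the same structures, those optimised at B3LYP-D3(BJ)/def2-SVP, are used at both levels.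

For the reaction energy at M06-2X/def2-TZVP the calculation returns -41.1 kcal/mol for the dimethylcarbamoyl member and -39.3 kcal/mol for the cyclopropyl member; the dimethylcarbamoyl member's reaction energy is the lower of the two, by 1.8 kcal/mol.

The dimethylcarbamoyl member's reaction energy at ωB97M-V/def2-TZVP amounts to -39.1 kcal/mol, the cyclopropyl member's to -37.5 kcal/mol: a difference of 1.6 kcal/mol, and the dimethylcarbamoyl member lies lower.

The difference, the cyclopropyl member's reaction energy less the dimethylcarbamoyl member's, is itself a reaction energy: that of a formal exchange, the cyclopropyl member's reaction run forwards and the dimethylcarbamoyl member's run backwards.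

As the level changes, the dimethylcarbamoyl member's reaction energy shifts by +2.0 kcal/mol, the cyclopropyl member's by +1.8 kcal/mol; the difference was +1.8 kcal/mol and becomes +1.6 kcal/mol: a change of 0.2 kcal/mol.

The count for this class covers 416 pairs built from 385 reactions: one reaction energy shifts by 2.0 kcal/mol and a pair's difference by 0.2 kcal/mol (median sizes); in eight pairs out of ten the difference changes by 0.3 kcal/mol at most; 201 pairs can be ranked at M06-2X/def2-TZVP, and at ωB97M-V/def2-TZVP the ranking is unchanged in 183, reversed in none and lost, as too close, in 18; the pairs counted for the class include this pair.

For one more pair from the class, estimate the difference at ωB97M-V/def2-TZVP by the one at M06-2X/def2-TZVP; eight times out of ten the two lie within 0.3 kcal/mol; of the 201 ranked pairs the ranking survives in 183; for a single reaction energy the median shift is 2.0 kcal/mol: at least twice a difference's 0.2 kcal/mol; whether either level is right in itself, these counts do not say.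

Carried over unchanged, this pair's difference would be off by 0.2 kcal/mol, within the 0.3 kcal/mol allowed; at M06-2X/def2-TZVP as at ωB97M-V/def2-TZVP, the lower reaction energy belongs to the dimethylcarbamoyl member.

How often such an estimate holds was counted on some computed cases of the class; for further cases it may hold less often.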